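A: Here is the step, an aryl bromide meeting a copper complex: `c1ccc(CN2CCN=C2c2cc[c:2]([Br:1])cc2)cc1.[Cu:3]<-1([N:4]2CCCC2=O)<-[n]2ccccc2-c2cccc[n]21>>[Cu:3]<-1([Br:1])([N:4]2C(=O)CCC2)(<-[n]2ccccc2-c2cccc[n]12)[c:2]1ccc(cc1)C1N(CCN=1)Cc1ccccc1`

B: In the drawing Cu3-C2 and Cu3-Br1 form, and C2-Br1 breaks. 

A: What kind of step is this?

B: The change drawn is an oxidative addition of an aryl halide to a neutral copper complex. 

A: And what sits on the metal?

B: At the start Cu3 bears bipyridine and a deprotonated pyrrolidinone. The lactam ring is attached through N4, the atom next to its carbonyl carbon.

A: And the other partner?

B: Its central benzene ring carries Br1 on C2 and, para to that carbon, an imidazoline ring with a benzyl group on one nitrogen. That imidazoline and its benzyl group stay attached throughout the drawing.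

A: Both energies and geometries rest on a neural network potential, OrbMol v2. 

B: Then how do the partners stand at the start?

A: The two molecules form one complex at the start. The aryl halide is not yet bound to Cu3 at the start, and its approach is part of the climb.

B: Which spin state do we follow?

A: All three points were computed with paired spins, as a singlet.

B: How far has the aryl bromide come apart along the way?

A: At the start C2-Br1 is 1.90 Å, at the saddle point 2.24 Å, at the end 2.95 Å.

B: And how does the aryl carbon sit on the copper?

A: At the transition state Cu3-C2 is 2.05 Å, at the end 1.90 Å. Cu3-Br1 moves from 2.39 Å in the transition structure to 2.31 Å at the end. Cu3-N4 is 1.96 Å in the transition state and 1.88 Å at the end.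

B: What do the angles around Cu3 do?

A: The angle C2-Cu3-Br1 moves from 60° in the transition structure to 88° at the end. The angle N4-Cu3-C2 goes from 94° at the saddle to 83° at the end.

B: What about the energies?

A: OrbMol v2 aims to copy ωB97M-V/def2-TZVPD, and a small network taught at this level on similar steps corrected the electronic energies. The electronic energies hold no zero-point energy. Gas-phase electronic energy is meant, measured from the starting minimum. The climb to the saddle point takes an activation barrier of 34.4 kcal/mol.

B: The start is one located arrangement of the partners, in one conformer, which need not be the lowest. 

A: And where does the step finish?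

B: The end lies 25.6 kcal/mol above the start, which leaves 8.8 kcal/mol for the reverse step. One nitrogen of the chelating ligand is held only loosely by copper once this step has ended.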